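Start with what stays the same: on both sides of the step every bond is in place, and the end is drawn like the start. Take `[cH:6]1[c:7](-[c:5]2[c:4]3c(n(c([cH:3]2)=O)C)ccc([cH:8]3)[C@](c2ccc(cc2)Cl)(c2cncn2C)OC)[c:1](C)c(Cl)cc1`, case A, and `n12[c:18]([c:15]([cH:12]n2)-[c:16]2[c:13]([CH3:10])ccc[cH:14]2)[n:9]cc(C(NCCOc2ccccc2)=O)c1C`, case B. In each the step is a turn about the bond between two aromatic rings, through the plane. At the moving part each molecule joins a benzene ring bearing a methyl group to a fused ring system. They differ in the ring that carries the axis. In case A it is a six-membered ring at C5, with a methylated ring nitrogen and a carbonyl group, fused to a benzene ring. In case B it is a five-membered ring at C15, with adjacent nitrogens, fused to a six-membered ring that holds N9. The origin of both geometries and energies is a neural network potential named OrbMol v2.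

What stands beside the moving bond in case A? Around C5-C7 of case A, C3 bears a hydrogen, C4 belongs to a fused ring, C6 bears a hydrogen and C1 bears a methyl group. And in case B? Next to the axis of case B, C13 bears a methyl group, C14 bears a hydrogen, C18 belongs to a fused ring and C12 bears a hydrogen. Read the fused side once again: C4 is bonded to a carbon bearing H8, whereas C18 is bonded to N9, which carries no hydrogen. Keep those atoms in view as you follow each molecule through the step.

Which edges meet in case A? At the transition state C4 of case A faces C6 and C3 faces C1. How far must the rings turn? The twist of one ring against the other of case A goes from about 70° in the form it leaves to 8° in the transition state and to about 75° in the form it reaches. What touches there? At the transition state, where C4 of case A meets C6, H8···H6 is down to 1.72 Å.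

Now turn to case B and ask the same of it. Which edges meet here? At the saddle point C13 of case B faces C12 and C14 faces C18. How far does this pair turn? The angle between the two ring planes of case B is about 45° in the form it leaves, 0° at the transition state and about 45° in the form it reaches. What touches on each edge? At the saddle point, where C13 of case B meets C12, H10···H12 is down to 2.10 Å. On the edge where C14 of case B faces C18, the closest contact at the transition state is H14···N9 at 2.21 Å. Does the frame respond? The angle C13-C16-C15 of case B reads 124° at the saddle point, against 122° in the form it leaves and 122° in the form it reaches. C16-C15 of case B goes from 1.47 Å in the form it leaves to 1.48 Å at the saddle point and to 1.47 Å in the form it reaches.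

The potential was built to copy ωB97M-V with def2-TZVPD. You can now read the energies, and one convention comes first. The zero is the first minimum, in gas-phase electronic energy. The computation shows a 23.2 kcal/mol barrier for case A. One starting conformer of each molecule was followed. End minus start of case A comes to 0.3 kcal/mol, and the two count as level. Each molecule has a single located transition state here, and more may exist. Case B comes next, and here you find a 2.3 kcal/mol barrier for case B. End minus start of case B is 0.0 kcal/mol, too little to call one the lower. Now put the pair side by side. The barrier of case A is 20.9 kcal/mol higher than that of case B. Remember what lies away from the axis: case A carries a chlorine beside its methyl group, and a carbon bearing a methoxy group, a chlorophenyl ring and a methylimidazole ring, while case B carries a methyl group and an amide chain ending in a phenoxy group on its six-membered ring. The molecules differ in more than the groups next to the axis.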